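How far along its path does the saddle point of this step lie, and how does that compare with other steps of its class: `C[CH:9]=[N+:2]=[N-:1].CC(=O)[C:5]1=[CH:3]C(=O)C=CC1=O>>CC(=O)[C@:5]12C(=O)C=CC(=O)[C@H:3]1[N:1]=[N:2][C@@H:9]2C`?

Start with the ring of atoms in which the bonds change: at the saddle point the reacting atoms C9, N2, N1, C3 and C5 form a ring of five atoms. Three of them come from one molecule and two from the other. The molecule with three is `C[CH:9]=[N+:2]=[N-:1]`, diazoethane, whose chain runs from C9 through N2 to N1. C9 carries a methyl group and one hydrogen, N2 carries the formal positive charge, and N1, at the end of the chain, carries the formal negative charge. The other molecule, `CC(=O)[C:5]1=[CH:3]C(=O)C=CC1=O`, is a six-membered carbon ring with two ring carbonyl groups and two carbon-carbon double bonds, and C5-C3 is one of those double bonds.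

As drawn, from left to right, this step is a 1,3-dipolar cycloaddition of a diazo compound to an alkene.

Take the two alkene carbons in turn. C5 bears an acetyl group and is also bonded to a ring carbonyl carbon. C3 bears a hydrogen and is also bonded to the other ring carbonyl carbon. So two carbonyl carbons stand next to C5 and one stands next to C3.

Now the bonds. Two bonds form: C9-C5 joins the carbon end of the diazo chain to the carbon with the acetyl group, and N1-C3 joins the nitrogen end to the carbon with the hydrogen. C9-N2 drops to a single bond, and C5-C3 drops to a single bond. N2-N1 is drawn as a double bond on both sides of the arrow. The formal charges on N2 and N1 are gone in the product, `CC(=O)[C@:5]12C(=O)C=CC(=O)[C@H:3]1[N:1]=[N:2][C@@H:9]2C`. There a second ring runs through C9, N2, N1, C3 and C5, and C3 and C5 are the two atoms it shares with the carbon ring. C5 now carries the acetyl group, C9, C3 and a ring carbonyl carbon. C3 keeps its hydrogen, and C9 keeps its methyl group and its hydrogen. The other ring double bond, both ring carbonyl groups and the acetyl group appear in the product as they stood in the reactant.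

Counted from the complex of the two partners, the energies are electronic, at B3LYP-D3(BJ)/def2-SVP in the gas phase; how far a bond has come is measured by the share made of its change in Wiberg bond order from end to end of the path. The barrier comes to 10.5 kcal/mol, the reaction energy to -17.3 kcal/mol. The saddle point in numbers: C9-C5 2.23 Å (bond order 0.35) and N1-C3 2.11 Å (bond order 0.38). The 657 steps of its class, computed alike, have a median of 34% for how far the two forming bonds have come at the saddle point, and eight of ten lie between 27% and 39%; here it is 37% on the mean: this step lies inside that span. Of these steps the half with a reaction energy of -23.3 kcal/mol or under has its saddle points at a median of 32%, the other half at 37%: in this class the bonds have come less far at the saddle points of the more downhill steps; this step is of the less downhill half. Its class beside two others computed alike, in the order of their median reaction energies; each gives that median and the median of how far the bonds have come at the saddle points: an addition of a singlet carbene to an alkyne (a cyclopropene forms), 45 steps: -66.8 kcal/mol, 26%; this step's class, 657 steps: -23.3 kcal/mol, 34%; a Nazarov cyclisation, 34 steps: -2.8 kcal/mol, 45%. A next step of this step's class has 7 points to allow for around the class's median: eight of ten or more of its steps keep within that; less far the more downhill that next step is. On the same geometries the more reliable ωB97M-V/def2-TZVP gives this step a reaction energy of -27.9 kcal/mol. At ωB97M-V/def2-TZVP the median reaction energy for this step's class would be about -31 kcal/mol in place of -23.3 kcal/mol.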